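Notes to self, reading the drawing of `Br[c:7]1[cH:9][cH:8]o[cH:3]1.c1ccc([C:6](c2ccccc2)=[S:1])cc1>>Br[C:7]1=[CH:9][C@H:8]2O[C@@H:3]1[C:6](c1ccccc1)(c1ccccc1)[S:1]2`: the ring oxygen sits directly on C3 and on C8, the bromine sits on C7 right beside C3, and C6 carries two phenyl groups besides S1. The step drawn here, read from left to right, is a hetero-Diels-Alder reaction of a diene with a thiocarbonyl compound.

Left side, two molecules. One is a bromofuran, its ring made of four carbons and one oxygen. Each of C3, C8 and C9 holds one hydrogen. Drawn with alternating bonds, its double bonds are C3-C7 and C9-C8. C3 and C8 are the ends of the diene, C7 and C9 its inner carbons. The other molecule is thiobenzophenone, with C6-S1 as its thiocarbonyl double bond; S1 carries nothing besides C6.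

Right side, one molecule, a bridged bicycle. Two bonds form and none breaks: the new ones are C3-C6 and C8-S1. C7-C9 rises to a double bond. C3-C7 and C9-C8 each drops to a single bond, and C6-S1 drops to a single bond as well. C3 and C8 are the bridgeheads of the product, linked by three bridges: the oxygen, the C7-C9 unit and the C6-S1 unit. C3 ends up with hydrogen, oxygen, C7 and C6 on it, C8 with hydrogen, oxygen, C9 and S1, and both are drawn as stereocentres.

Both levels are run on one set of geometries, from B3LYP-D3(BJ)/def2-SVP; a reaction energy is the difference between the separate, relaxed molecules of the two sides; the energies are electronic, in the gas phase. This step's reaction energy reads -4.7 kcal/mol at B3LYP-D3(BJ)/def2-SVP and -0.4 kcal/mol at B3LYP-D3(BJ)/def2-TZVP: the reaction energy shifts by +4.3 kcal/mol. In this class, with 160 steps counted, the median shift is +5.4 kcal/mol and eight of ten fall between +4.4 kcal/mol and +6.3 kcal/mol; this step is among those counted and lies under that span. For a further step of this class, add 5.4 kcal/mol to its reaction energy at B3LYP-D3(BJ)/def2-SVP to estimate the one at B3LYP-D3(BJ)/def2-TZVP, allowing 1.0 kcal/mol, that span's farthest reach from its median; the margin is on the shift between the two levels alone, not on how accurate either level is. On this step: -4.7 kcal/mol plus 5.4 kcal/mol gives 0.7 kcal/mol, where B3LYP-D3(BJ)/def2-TZVP gives -0.4 kcal/mol; the two values lie 1.1 kcal/mol apart, outside the margin; the rule aside, 4.3 kcal/mol separates the value at B3LYP-D3(BJ)/def2-SVP from the value at B3LYP-D3(BJ)/def2-TZVP. For steps of this kind the more reliable ωB97M-V/def2-TZVP puts the reaction energy about 9 kcal/mol lower than B3LYP-D3(BJ)/def2-TZVP does, which would make it about -9 kcal/mol for this step.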